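Bonds to track in `C=[C:5]1[O:9][C:7](=O)[C@:2]1(C)c1ccncc1>>C=[C:5]=[O:9].C[C:2](c1ccncc1)=[C:7]=O`: C2-C5 breaks and C7-O9 breaks. C2-C7 rises to a double bond, and O9-C5 rises to a double bond. The step drawn here, read from left to right, is a [2+2] cycloreversion of a 4-alkylidene beta-lactone to two ketenes.

Notes to self, atom by atom. No bond forms here between atoms that start out unbonded, so the list of changes stops at those four. The reactant `C=[C:5]1[O:9][C:7](=O)[C@:2]1(C)c1ccncc1` is a four-membered lactone ring. Going round it: C2 is bonded to C5, C5 to O9, O9 to C7, and C7 back to C2. Every bond of that ring is on the list of changes.

Now what each ring atom bears. C7 is the carbonyl carbon of the lactone, and its carbonyl oxygen stays on it in the product. O9 is the ring oxygen, bonded to C7 and to C5. C5 carries an exocyclic methylene, joined by a carbon-carbon double bond, and has no other substituent. C2 is the quaternary stereocentre of the ring: besides C5 and C7 it holds a methyl group and a pyridine ring, attached through the ring carbon opposite the pyridine nitrogen. None of the ring atoms carries a hydrogen.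

Now the two fragments. C5 keeps its methylene and takes O9 with it, and that pair leaves as the ketene `C=[C:5]=[O:9]`, whose terminal carbon bears hydrogens alone. C2 keeps the methyl group and the pyridine ring and stays bonded to C7, and that pair, with the carbonyl oxygen still on C7, gives the second ketene `C[C:2](=[C:7]=O)c1ccncc1`. Its terminal carbon is C2, which holds both substituents and is no longer a stereocentre. The pyridine ring and the methyl group come through untouched, and none of their bonds is on the list. The oxygen of each ketene has a different origin: O9 was the ring oxygen, and the oxygen on C7 was the carbonyl oxygen of the lactone.

How far a bond has come means the share that it has made of its change in Wiberg bond order between the path's two ends; energies are electronic, at B3LYP-D3(BJ)/def2-SVP, in the gas phase, counted from the minimum at the reactant end of the path. The step has a barrier of 46.8 kcal/mol and a reaction energy of +18.5 kcal/mol. At the saddle point C2-C5 measures 1.76 Å (bond order 0.59) and C7-O9 measures 2.31 Å (bond order 0.15). On the mean the two breaking bonds have come 62% of their way at the saddle point; the 53 steps of its class computed alike show a median of 57%, eight of ten between 54% and 62%: this step lies at the upper edge of that span, within a point of its end. Up to a reaction energy of +24.5 kcal/mol, their median, these steps make up the less uphill half, with saddle points at a median of 60%; the other half at 56%: in this class the bonds have come further at the saddle points of the less uphill steps; this step is of the less uphill half. Three classes, computed alike and ordered by their median reaction energies, each with that median and, behind it, the median of how far the bonds have come at its saddle points: a 1,3-dipolar cycloaddition of a nitrile ylide to a nitrile, 32 steps: -57.0 kcal/mol, 23%; an uncatalysed four-centre hydrosilylation of an imine, 44 steps: -28.9 kcal/mol, 46%; this step's class, 53 steps: +24.5 kcal/mol, 57%. Over the steps of this step's class the bond in C2-C5's place is the further along at the saddle point in 0 of every 100, the one in C7-O9's place in 98; in 2 the two are level or no call can be made; in this step C7-O9 is the further along. A next step of this step's class has 5 points to allow for around the class's median: eight of ten or more of its steps keep within that.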